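`COc1ccc([C@@H:8]2[CH2:7][C:3](C(F)(F)F)=[N:4]2)cc1`

Both reactants are four-membered rings that carry a trifluoromethyl group. In each, the ring atoms are C3, N4, C8 and C7, the trifluoromethyl group stands on C3, and C7 is a methylene carbon. The 4-methoxyphenyl member reacts as `COc1ccc([C@@H:8]2[CH2:7][C:3](C(F)(F)F)=[N:4]2)cc1>>COc1ccc(/[CH:8]=[N:4]/[C:3](C(F)(F)F)=[CH2:7])cc1`, and the propanoyl member as `CCC(=O)[C@H:8]1[CH2:7][C:3](C(F)(F)F)=[N:4]1>>CCC(=O)/[CH:8]=[N:4]/[C:3](C(F)(F)F)=[CH2:7]`. Read from the drawings, the same bonds change in both: C7-C8 breaks, C7-C3 rises to a double bond, N4-C8 rises to a double bond, and C3-N4 drops to a single bond.

The one difference stands on C8, with a 4-methoxyphenyl group in one member and a propanoyl group in the other. C8 is no bystander: it loses its bond to C7. The group therefore sits directly on a reacting atom. What has to be known? Does a change on C8 alter the barrier, and by how much? Does the bond at C8 look different at the transition state? Where does each reaction end? A drawing shows which bonds change and where the group sits, but it gives no height.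

A barrier needs a reference, and here energies are given in electronic energy at ωB97M-V/def2-TZVP//B3LYP-D3(BJ)/def2-SVP in the gas phase, unless something else is named, and a barrier is counted from the reactant at its lowest located minimum. For the height itself, going from the propanoyl member to the 4-methoxyphenyl member lowers the barrier in electronic energy above the reactant at its lowest located minimum at ωB97M-V/def2-TZVP//B3LYP-D3(BJ)/def2-SVP in the gas phase by 6.9 kcal/mol, from 35.5 kcal/mol to 28.6 kcal/mol.

Those two heights leave the transition states still to be inspected. The bond to ask about is C7-C8, the one that ends on the changed carbon. How long is it there, and how much of its change has it made? Bond orders are Wiberg bond orders in the IAO basis, at B3LYP-D3(BJ)/def2-SVP. Setting the two optimised structures side by side, the two members are about the same in the C7-C8 distance and the share of its change in bond order that C7-C8 has made, all at the transition state. And where does each transition state stand along its path? In the calculation, the transition state is central in both members. The propanoyl member has one more feature to record: its transition state is s-trans, with the carbonyl oxygen on the side of its bond to C8 away from the forming double bond N4-C8.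

Next, the end of the step. Each ring has opened to a chain, `C=C(/N=C/c1ccc(OC)cc1)C(F)(F)F` in one member and `C=C(/N=C/C(=O)CC)C(F)(F)F` in the other. How do the two ends compare with their reactants? Here the reaction energy in electronic energy between the separate, relaxed molecules of the two sides at ωB97M-V/def2-TZVP//B3LYP-D3(BJ)/def2-SVP in the gas phase for the 4-methoxyphenyl member, -9.2 kcal/mol, is lower than that for the propanoyl member, -4.0 kcal/mol.

A sceptic also asks how far the effect on the barrier hangs on the energies chosen. Beside the pair of heights above stands a second pair: the barrier in electronic energy above the reactant at its lowest located minimum at B3LYP-D3(BJ)/def2-SVP in the gas phase for the propanoyl member, 31.7 kcal/mol, is higher than that for the 4-methoxyphenyl member, 24.4 kcal/mol.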